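`C[C:4]1(C)[C:8](=O)[O:6][C@H:2]1C(F)(F)F`

Look at the reacting carbons: C4 carries two methyl groups, and C2 carries a trifluoromethyl group and one hydrogen, with its configuration drawn. The step as drawn: `C[C:4]1(C)[C:8](=O)[O:6][C@H:2]1C(F)(F)F>>C[C:4](C)=[CH:2]C(F)(F)F.O=[C:8]=[O:6]`. As drawn, from left to right, this step is a loss of carbon dioxide from a beta-lactone ([2+2] cycloreversion to an alkene).

The reactant `C[C:4]1(C)[C:8](=O)[O:6][C@H:2]1C(F)(F)F` is a four-membered ring of three carbons and one oxygen. Going round, it runs C4, C8, O6, C2, and C2 closes back onto C4. C8 is the carbonyl carbon, with an exocyclic oxygen double-bonded to it, and O6 is the ring oxygen joining C8 to C2. The product side has two separate molecules. One is the alkene `C[C:4](C)=[CH:2]C(F)(F)F`, with C4 and C2 as its two alkene carbons. The other is carbon dioxide `O=[C:8]=[O:6]`, with C8 in the middle between O6 and the former carbonyl oxygen. C4-C8 breaks and C2-O6 breaks, two opposite sides of the ring. C4-C2, single in the reactant, rises to a double bond. O6-C8, single in the reactant as well, rises to a double bond. In the alkene, C2 is no longer a stereocentre.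

All energies are electronic energies in the gas phase; the geometries come from B3LYP-D3(BJ)/def2-SVP and stay the same at both levels; a reaction energy is the difference between the separate, relaxed molecules of the two sides. This step's reaction energy reads -16.8 kcal/mol at B3LYP/def2-SVP and -12.2 kcal/mol at B3LYP-D3(BJ)/def2-SVP; the shift is +4.6 kcal/mol. Among the 172 steps counted for this class, the shift has a median of +4.2 kcal/mol, eight of ten from +3.4 kcal/mol to +4.8 kcal/mol; this step is among those counted and lies inside that span. For a further step of this class, the reaction energy at B3LYP-D3(BJ)/def2-SVP is estimated as the one at B3LYP/def2-SVP plus 4.2 kcal/mol, with a margin of 0.8 kcal/mol, that span's farthest reach from its median; such a margin covers the move from one level to the other and says nothing of the error left at the second. Worked on this step, -16.8 kcal/mol plus 4.2 kcal/mol makes -12.6 kcal/mol; at B3LYP-D3(BJ)/def2-SVP the calculation gives -12.2 kcal/mol, a gap of 0.4 kcal/mol, inside the margin; if the 4.2 kcal/mol is left out, the gap comes to 4.6 kcal/mol.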